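`O=[C:3]1[CH:1]=[C:7](C(F)(F)F)[C@@H:8]1c1ccoc1`

Look at the groups first. C8 carries a furan ring and one hydrogen, C7 beside it carries a trifluoromethyl group, C1 carries a lone hydrogen, and C3 is the ketone carbon with its oxygen. These carbons make up a four-membered ring, with a double bond between C1 and C7. C8 is the one saturated carbon of that ring and a stereocentre as drawn. The furan ring is attached through a carbon that has no bond to the furan oxygen, and it stays as it is through the step.

The reaction as drawn is `O=[C:3]1[CH:1]=[C:7](C(F)(F)F)[C@@H:8]1c1ccoc1>>O=[C:3]=[CH:1]/[C:7](C(F)(F)F)=[CH:8]\c1ccoc1`.

Read from left to right, the ring opens. C3-C8 breaks, and it is the one bond lost outright. Nothing forms between atoms that were apart. C3-C1 rises to a double bond, so C3 ends up as the middle carbon of a ketene, doubly bonded to its oxygen and to C1. C7-C8 rises to a double bond, and C1-C7 drops to a single bond. The product is an open chain: the ketene at one end, then C7 with its trifluoromethyl group, then C8 with its hydrogen and the furan ring. C8 is no longer a stereocentre; it is now an alkene carbon. The product as drawn also fixes the geometry of the alkene: across C7-C8 the furan ring stands cis to the ketene arm and trans to the trifluoromethyl group.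

How high is the barrier to this opening?

Energies are electronic, at B3LYP-D3(BJ)/def2-SVP; the barrier is counted from the minimum at the reactant end of the path; each number in a solvent rests on single points at the gas-phase geometries and is set against the gas phase; 0.5 kcal/mol or less counts as about the same.

The calculation arrives at a barrier of 25.7 kcal/mol in the gas phase for this ring opening.

In the conductor-like model acetonitrile raises the barrier by 1.4 kcal/mol and toluene raises it by 0.8 kcal/mol.

In SMD acetonitrile raises the barrier by 1.8 kcal/mol and toluene raises it by 1.2 kcal/mol.

The conductor-like model and SMD lie within 0.5 kcal/mol of each other in the barrier, for each solvent.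

By charge is meant the IAO charge.

The labelled atoms are the ring carbons C1, C3, C7 and C8 as drawn, and the bonds that change at them are C3-C8, which breaks, C3-C1 and C7-C8, which each rise to a double bond, and C1-C7, which drops to a single bond.

At the transition state the labelled atoms bear 0.17 e more charge, signs aside, than at the reactant end of the path.

Take 100 steps computed alike whose labelled atoms bear over 0.10 e more charge, signs aside, at the transition state: acetonitrile in the conductor-like model lowers the barrier in 64 of them, leaves it about the same in 21 and raises it in 15; this step is among the 15 with the higher barrier; in SMD acetonitrile raises this step's barrier.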